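How do I work through this step, `C=C[C:8]#[N+:5][O-:6].C[C:3](c1cccs1)=[O:7]>>C=C[C:8]1=[N:5][O:6][C@@:3](C)(c2cccs2)[O:7]1`, starting from the drawing alone?

Begin with the bonds. Two bonds form: C8-O7 and O6-C3. O7-C3 drops to a single bond, and C8-N5 is drawn triple on the left and double on the right. Nothing breaks outright. The product is a five-membered ring. Going round that ring, you meet C8, N5, O6, C3 and O7.

The step drawn here, read from left to right, is a 1,3-dipolar cycloaddition of a nitrile oxide to a carbonyl group.

Partner A is `C=C[C:8]#[N+:5][O-:6]`, which bears N5, O6 and C8, and partner B is `C[C:3](=[O:7])c1cccs1`, which bears C3 and O7. Now look at what sits on those atoms. C8 carries a vinyl group. C3 carries a methyl group and a thiophene ring, attached through the ring carbon next to sulfur. On the left, C8 is bonded to N5 and N5 to O6, while C3 and O7 share a double bond.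

That leaves several open questions. How long are the new bonds at the transition state, and how far has each come? Where does that point lie between reactant and product? Which partner gives electrons? What does it cost to bend each partner into shape? And how high is the barrier?

Take the geometry. The optimised structure has 1.90 Å for C8-O7 and 2.24 Å for O6-C3 at the transition state, with a single imaginary frequency of 448i cm-1. In the product, the same two bonds end as C8-O7 at 1.36 Å at the product end of the path and O6-C3 at 1.45 Å.

For progress we need bond orders and charges. The charges are IAO charges and the bond orders are of Wiberg's kind, in the IAO basis, at B3LYP-D3(BJ)/def2-SVP. The saddle point shows C8-O7 with a bond order of 0.35 at the transition state, beside O6-C3 with a bond order of 0.23. Of the remaining ring bonds, the structure has C8-N5 with a bond order of 2.03, O7-C3 with a bond order of 1.47 and N5-O6 with a bond order of 1.34. C8-O7 has covered 34% of the way to its product bond order, and O6-C3 has covered 26% of the way to its product bond order. The two forming bonds have made 30% of their change in bond order on average. The transition state is early, and the path runs in one stage.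

Which partner gives electrons? The calculation finds a net charge of 0.01 e on partner A at the transition state and a net charge of -0.01 e on partner B at the transition state. Atom by atom, the path opens with C8 with a charge of 0.01 e at the reactant end of the path and arrives at C8 with a charge of 0.17 e at the transition state.

Now we can turn to energies. Unless something else is named, barriers are counted from the separated molecules and given in free energy (low modes after Grimme, 1 M), in the gas phase, at ωB97X-D/def2-TZVP//B3LYP-D3(BJ)/def2-SVP. Among the frontier orbitals, the gap from the HOMO of partner B to the LUMO of partner A at B3LYP-D3(BJ)/def2-SVP, 5.3 eV, is larger than the gap from the HOMO of partner A to the LUMO of partner B at B3LYP-D3(BJ)/def2-SVP, 4.9 eV.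

What does the bending cost? The electronic distortion energy of partner B at B3LYP-D3(BJ)/def2-SVP in the gas phase, 4.7 kcal/mol, is smaller than that of partner A, 25.0 kcal/mol. Set against those costs stands an electronic interaction energy of -19.9 kcal/mol between the two distorted partners at the transition state at B3LYP-D3(BJ)/def2-SVP in the gas phase. The 25.0 kcal/mol of electronic energy to distort partner A, the 4.7 kcal/mol of electronic energy to distort partner B and the electronic interaction energy of -19.9 kcal/mol between them add up to the barrier of 9.8 kcal/mol in electronic energy above the separated molecules at B3LYP-D3(BJ)/def2-SVP in the gas phase.

How high is the barrier, then? The calculation gives a 29.7 kcal/mol barrier in free energy (low modes after Grimme, 1 M) above the separated molecules at ωB97X-D/def2-TZVP//B3LYP-D3(BJ)/def2-SVP in the gas phase.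

Where does the step end? It ends with a reaction energy that comes to -13.6 kcal/mol in free energy (low modes after Grimme, 1 M) between the separate, relaxed molecules of the two sides at ωB97X-D/def2-TZVP//B3LYP-D3(BJ)/def2-SVP in the gas phase.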